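The groups at the reacting atoms can be read straight from the drawn step, `COC(=O)[c:6]1c(=O)o[cH:8][cH:9][cH:4]1.CC(=O)O[CH:3]=[CH2:2]>>COC(=O)[C@@:6]12C(=O)O[C@@H:8]([CH:9]=[CH:4]1)[C@H:3](OC(C)=O)[CH2:2]2`. As drawn, from left to right, this step is a Diels-Alder reaction of a 2-pyrone with an alkene. The pyrone `COC(=O)[c:6]1c(=O)o[cH:8][cH:9][cH:4]1` is a ring of five carbons and one oxygen. Its carbonyl carbon stands between the ring oxygen and C6, and C6 also carries the methyl ester group. C8, the other reacting atom of this ring, carries one hydrogen and is bonded to the ring oxygen and to C9. C4 and C9, each with one hydrogen, complete the ring between C6 and C8. The alkene `CC(=O)O[CH:3]=[CH2:2]` offers two reacting carbons: C3 carries one hydrogen and the acetoxy group, attached through its oxygen, and C2 is a methylene end. The product side holds one molecule, `COC(=O)[C@@:6]12C(=O)O[C@@H:8]([CH:9]=[CH:4]1)[C@H:3](OC(C)=O)[CH2:2]2`. Two bonds are new on this side: C6-C2 forms between the ester-bearing ring carbon and the methylene end, and C8-C3 forms between the ring carbon next to the ring oxygen and the acetoxy-bearing carbon. No bond is drawn as broken. C2-C3 drops to a single bond, C6-C4 and C9-C8 each drop to a single bond, and C4-C9 rises to a double bond. C6 and C8 are now joined by three bridges of two atoms each: the carbonyl carbon with the ring oxygen, C4 with C9, and C2 with C3. The product is drawn with a defined configuration at C6, C8 and C3. The comparison is of electronic energies in the gas phase; both levels are run on one set of geometries, from B3LYP-D3(BJ)/def2-SVP; each reaction energy is taken between the separate, relaxed molecules of the two sides. For this step the calculation gives a reaction energy of -26.4 kcal/mol at B3LYP-D3(BJ)/def2-SVP and of -19.9 kcal/mol at B3LYP-D3(BJ)/def2-TZVP: a shift of +6.5 kcal/mol. In this class, with 317 steps counted, the same change of level shifts the reaction energy by +7.0 kcal/mol in the median, by +6.2 kcal/mol to +8.4 kcal/mol in eight of ten; this step is among those counted and lies inside that span. Given a further step of the class, the estimate of the reaction energy at B3LYP-D3(BJ)/def2-TZVP is the value at B3LYP-D3(BJ)/def2-SVP plus 7.0 kcal/mol, give or take 1.4 kcal/mol, that span's farthest reach from its median; what the margin covers is the shift's spread among the counted steps, not the error of either level. On this step: -26.4 kcal/mol plus 7.0 kcal/mol gives -19.4 kcal/mol, where B3LYP-D3(BJ)/def2-TZVP gives -19.9 kcal/mol, 0.5 kcal/mol away, inside the margin. With the geometries unchanged, a better level, ωB97M-V/def2-TZVP, gives this step a reaction energy of -32.7 kcal/mol.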